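`CC(C)(C)[N+:8](=[CH2:3])[O-:4].N#CC[C:6]#[CH:9]`

What does it take to make the bonds C3-C6 and O4-C9 in `CC(C)(C)[N+:8](=[CH2:3])[O-:4].N#CC[C:6]#[CH:9]>>CC(C)(C)[N:8]1[CH2:3][C:6](CC#N)=[CH:9][O:4]1`? C3 is the methylene end of the left-hand partner and is bonded to N8, and O4 is bonded to N8 as well. C6 and C9 are the two carbons of the triple bond: C6 carries the cyanomethyl chain, and C9 carries a hydrogen. Of the bonds drawn on the left, none has to break outright. C3-N8 drops to a single bond. C6-C9 is drawn triple on the left and double on the right. Read from the drawing, the two new bonds close a ring of five atoms: N8, C3, C6, C9 and O4. The tert-butyl group stays on N8.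

The step drawn here, read from left to right, is a 1,3-dipolar cycloaddition of a nitrone to an alkyne.

Where do the numbers come from? The saddle point, at which the reacting atoms form a ring of five atoms, and the minima on both sides were optimised at B3LYP-D3(BJ)/def2-SVP in the gas phase. Each other level named here is a single point on those geometries. Two questions stay open. How high is the barrier, and how far does that number differ from level to level? And how far does the reaction energy differ?

Unless something else is named, an energy here is an electronic energy at B3LYP-D3(BJ)/def2-SVP in the gas phase and a barrier is counted from the separated molecules. Begin where the geometries were made. The calculation gives a barrier that comes to 5.3 kcal/mol above the separated molecules, in electronic energy at B3LYP-D3(BJ)/def2-SVP in the gas phase. For the whole step there is a -52.1 kcal/mol reaction energy between the separate, relaxed molecules of the two sides, in electronic energy at B3LYP-D3(BJ)/def2-SVP in the gas phase.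

A careful reader now asks what B3LYP/6-31G(d) makes of those structures. It gives a barrier that comes to 13.1 kcal/mol above the separated molecules, in electronic energy at B3LYP/6-31G(d)//B3LYP-D3(BJ)/def2-SVP in the gas phase. Beside that barrier stands a -47.4 kcal/mol reaction energy between the separate, relaxed molecules of the two sides, in electronic energy at B3LYP/6-31G(d)//B3LYP-D3(BJ)/def2-SVP in the gas phase. How large is the shift? In electronic energy in the gas phase, the change from B3LYP-D3(BJ)/def2-SVP to B3LYP/6-31G(d)//B3LYP-D3(BJ)/def2-SVP raises the barrier, counted from the separated molecules, by 7.8 kcal/mol.

Three levels form the next series, one basis set after another. What does M06-2X/6-31G(d) give? The answer is a barrier that comes to 7.0 kcal/mol above the separated molecules, in electronic energy at M06-2X/6-31G(d)//B3LYP-D3(BJ)/def2-SVP in the gas phase. With it comes a -57.5 kcal/mol reaction energy between the separate, relaxed molecules of the two sides, in electronic energy at M06-2X/6-31G(d)//B3LYP-D3(BJ)/def2-SVP in the gas phase. And the shift? In electronic energy in the gas phase, the change from B3LYP-D3(BJ)/def2-SVP to M06-2X/6-31G(d)//B3LYP-D3(BJ)/def2-SVP raises the barrier, counted from the separated molecules, by 1.7 kcal/mol.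

Does the basis set deserve a second look? At the next member of the series, the calculation has a barrier that comes to 10.0 kcal/mol above the separated molecules, in electronic energy at M06-2X/6-311+G(d,p)//B3LYP-D3(BJ)/def2-SVP in the gas phase. Alongside stands a -51.0 kcal/mol reaction energy between the separate, relaxed molecules of the two sides, in electronic energy at M06-2X/6-311+G(d,p)//B3LYP-D3(BJ)/def2-SVP in the gas phase. Here, in electronic energy in the gas phase, the change from B3LYP-D3(BJ)/def2-SVP to M06-2X/6-311+G(d,p)//B3LYP-D3(BJ)/def2-SVP raises the barrier, counted from the separated molecules, by 4.7 kcal/mol.

The series closes with M06-2X/def2-TZVP. Its barrier entry is a barrier that comes to 11.6 kcal/mol above the separated molecules, in electronic energy at M06-2X/def2-TZVP//B3LYP-D3(BJ)/def2-SVP in the gas phase. For the two sides of the step there is a -49.9 kcal/mol reaction energy between the separate, relaxed molecules of the two sides, in electronic energy at M06-2X/def2-TZVP//B3LYP-D3(BJ)/def2-SVP in the gas phase. Once again the shift has to be asked for: in electronic energy in the gas phase, the change from B3LYP-D3(BJ)/def2-SVP to M06-2X/def2-TZVP//B3LYP-D3(BJ)/def2-SVP raises the barrier, counted from the separated molecules, by 6.3 kcal/mol.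

One level remains, ωB97M-V/def2-TZVP. What does it say of this saddle point? It gives a barrier that comes to 10.6 kcal/mol above the separated molecules, in electronic energy at ωB97M-V/def2-TZVP//B3LYP-D3(BJ)/def2-SVP in the gas phase. Next to that comes a -52.3 kcal/mol reaction energy between the separate, relaxed molecules of the two sides, in electronic energy at ωB97M-V/def2-TZVP//B3LYP-D3(BJ)/def2-SVP in the gas phase. The final shift completes the account: in electronic energy in the gas phase, the change from B3LYP-D3(BJ)/def2-SVP to ωB97M-V/def2-TZVP//B3LYP-D3(BJ)/def2-SVP raises the barrier, counted from the separated molecules, by 5.3 kcal/mol.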